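Start with what is drawn: `[Cl:3][C:7][Cl:6].Fc1c(F)c(F)c([C:8]#[C:9]c2ccccc2)c(F)c1F>>Fc1c(F)c(F)c([C:8]2=[C:9](c3ccccc3)[C@:7]2([Cl:3])[Cl:6])c(F)c1F`. On the left stands the carbene `[Cl:3][C:7][Cl:6]`, a single carbon, C7, with two chlorines on it, and beside it an alkyne with an aryl ring at each end of the triple bond C8-C9. On the right, C7 is tied to both alkyne carbons and still carries its two chlorines. The bonds C7-C8 and C7-C9 form in the same step, and C8-C9 ends up as the double bond of the new ring. The product is a three-membered ring with two chlorines on one corner and an aryl ring on each of the other two.

C9 carries a plain phenyl ring in both reactions. The group that is changed sits directly on C8, an atom that gains a bond. In one member it is pentafluorophenyl, as in `Fc1c(F)c(F)c(C#Cc2ccccc2)c(F)c1F`. In the other it is 4-(trifluoromethyl)phenyl, as in `FC(F)(F)c1ccc(C#Cc2ccccc2)cc1`, where the fluorines all sit on one carbon at the far end of the ring.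

From the structures one would expect the carbene to act as an electrophile that draws electron density from the triple bond. A poorer triple bond should then give a higher barrier. The forecaster reasoned that the trifluoromethyl group would deplete the triple bond somewhat. It reasoned that the five fluorines of the other ring would deplete it further, and it expected the pentafluorophenyl member to have the higher barrier. The forecaster assumed that the phenyl on C9 would do the main stabilising, and that the changed aryl would only perturb the barrier.

For all the energies that come next, the level is ωB97M-V/def2-TZVP//B3LYP-D3(BJ)/def2-SVP in the gas phase and the energies are given in electronic energy, unless something else is named; a barrier is counted from the separated molecules. On the direction of the change, the blind forecast that the 4-(trifluoromethyl)phenyl member would have the lower barrier holds: the barrier in electronic energy above the separated molecules at ωB97M-V/def2-TZVP//B3LYP-D3(BJ)/def2-SVP in the gas phase for the 4-(trifluoromethyl)phenyl member, -1.6 kcal/mol, is lower than that for the pentafluorophenyl member, -0.4 kcal/mol. The blind forecast of 1.5 kcal/mol for the gap by which the 4-(trifluoromethyl)phenyl member would lie below the other, both barriers taken in electronic energy above the separated molecules at ωB97M-V/def2-TZVP//B3LYP-D3(BJ)/def2-SVP in the gas phase, came out 0.3 kcal/mol too large, which counts as a hit. In the calculation, the barrier in electronic energy above the separated molecules at ωB97M-V/def2-TZVP//B3LYP-D3(BJ)/def2-SVP in the gas phase of the 4-(trifluoromethyl)phenyl member lies 1.2 kcal/mol below that of the pentafluorophenyl member.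

Now the transition states, member by member. A chemist who has swapped the group on C8 asks how far the carbene carbon stands from that atom, and then how far it stands from C9 at the phenyl end. The bond orders are of Wiberg's kind, in the IAO basis and the charges are IAO charges, at B3LYP-D3(BJ)/def2-SVP. The transition state is early in both members. Taking the pentafluorophenyl member, C7-C8 at the transition state of the pentafluorophenyl member, 2.63 Å, is longer than C7-C9, 2.30 Å. Turning to the 4-(trifluoromethyl)phenyl member, C7-C8 at the transition state of the 4-(trifluoromethyl)phenyl member, 2.63 Å, is longer than C7-C9, 2.33 Å. Set side by side, the two members are about the same in the C7-C8 distance, the C7-C9 distance, the charge on C7 and the charge on C8, all at the transition state.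

The remaining reacting atom is C9, next to the plain phenyl. It carries a charge of 0.04 e on C9 at the transition state of the pentafluorophenyl member, and the optimised structure of the other member has a charge of 0.02 e on C9 at the transition state of the 4-(trifluoromethyl)phenyl member.

The step ends in the ring drawn at the start, and the reaction energy in electronic energy between the separate, relaxed molecules of the two sides at ωB97M-V/def2-TZVP//B3LYP-D3(BJ)/def2-SVP in the gas phase for the pentafluorophenyl member, -69.9 kcal/mol, and that for the 4-(trifluoromethyl)phenyl member, -70.1 kcal/mol, are about the same. Counted once more with the method used for the geometries, the barrier in electronic energy above the separated molecules at B3LYP-D3(BJ)/def2-SVP in the gas phase for the pentafluorophenyl member, -5.3 kcal/mol, and that for the 4-(trifluoromethyl)phenyl member, -6.2 kcal/mol, are about the same.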